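`C/[CH:2]=[C:4](/C)[CH2:5][CH2:3][NH2:1]`

Let me start with the bonds. C2-H1 forms. N1-H1 breaks. C5-C3 breaks. That is one new bond against two that are given up.

I read the rest off the drawing of `C/[CH:2]=[C:4](/C)[CH2:5][CH2:3][NH2:1]`. C3-N1 rises to a double bond. C5-C4 rises to a double bond. C4-C2 drops to a single bond. The hydrogen H1 leaves the amine nitrogen and ends up on the alkene carbon C2. The chain is cut between the two methylene carbons. What comes out is the alkene `C=C(C)CC` and the imine `C=N`.

Now I trace the reacting atoms: N1, H1, C2, C4, C5, C3, and back to N1. At the saddle point they form a ring of six atoms. All six changes belong to the same step.

The geometries come next. The saddle point and the minima on both sides of it were optimised at B3LYP-D3(BJ)/def2-SVP in the gas phase. Every other level is a single point on those structures.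

What is open? How high is the barrier at the level of the geometries? What do the other two levels give for it? What is the share of the dispersion term? How does the reaction energy come out at each of them?

I need a convention before any energy: energies are given in electronic energy at B3LYP-D3(BJ)/def2-SVP in the gas phase, unless something else is named, and a barrier is counted from the minimum at the reactant end of the path.

Barriers, level by level. For this hydrogen shift with its chain cleavage, with the saddle point and the minima on both sides kept as optimised at B3LYP-D3(BJ)/def2-SVP, the barrier in electronic energy above the minimum at the reactant end of the path in the gas phase comes to 47.8 kcal/mol at B3LYP-D3(BJ)/def2-SVP, 49.2 kcal/mol at B3LYP/def2-SVP and 53.1 kcal/mol at M06-2X/def2-TZVP.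

Now the reaction energies. For this step the calculation finds a reaction energy of 20.5 kcal/mol in electronic energy between the minima at the two ends of the path at B3LYP-D3(BJ)/def2-SVP in the gas phase. The next level in my order yields a reaction energy of 19.6 kcal/mol in electronic energy between the minima at the two ends of the path at B3LYP/def2-SVP//B3LYP-D3(BJ)/def2-SVP in the gas phase. The third has a reaction energy of 20.7 kcal/mol in electronic energy between the minima at the two ends of the path at M06-2X/def2-TZVP//B3LYP-D3(BJ)/def2-SVP in the gas phase.

Then the shifts against the geometries' own level, in the same order. As for the dispersion term, at B3LYP-D3(BJ)/def2-SVP, in electronic energy, the D3(BJ) dispersion term lowers the barrier, counted from the minimum at the reactant end of the path, by 1.3 kcal/mol. As for the third level, set against B3LYP-D3(BJ)/def2-SVP, M06-2X/def2-TZVP//B3LYP-D3(BJ)/def2-SVP raises the barrier, counted from the minimum at the reactant end of the path, by 5.3 kcal/mol, both in electronic energy in the gas phase.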